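Start with what sits around the reacting carbons in `Clc1cccc([C:1](/[CH:3]=[CH:2]\[CH:5]=[CH2:8])=[CH2:6])c1`. C1 carries the chlorophenyl ring, with the chlorine meta to the point of attachment, and it also carries the methylene end C6. C3 and C2 make up the middle double bond, drawn cis, and C5 leads out to the other methylene end, C8. Neither end bears anything but hydrogen. To reach `Clc1cccc([C:1]2=[CH:3][CH:2]=[CH:5][CH2:8][CH2:6]2)c1` the bond C8-C6 forms, and a six-membered ring closes. C8-C5 drops to a single bond, and so do C2-C3 and C1-C6. C5-C2 rises to a double bond, and so does C3-C1. The product keeps a double bond next to the aryl ring.

The forecaster reasoned that the cis middle double bond would let the two ends meet with no isomerisation beforehand. It reasoned that a closure spread over all six carbons should cost about what the unsubstituted triene costs. The aryl group was expected to help only slightly, since to the forecaster it stood on an inner carbon and not on an end. The chlorine was expected to count for next to nothing. For the reaction energy, the forecaster argued that trading a pi bond for a sigma bond should release energy, and that conjugation with the aryl ring would be kept.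

Now to how high the climb is; energies are given in electronic energy at ωB97M-V/def2-TZVP//B3LYP-D3(BJ)/def2-SVP in the gas phase, unless something else is named, and a barrier is counted from the reactant at its lowest located minimum. For this ring closure the calculation finds a barrier of 27.1 kcal/mol in electronic energy above the reactant at its lowest located minimum at ωB97M-V/def2-TZVP//B3LYP-D3(BJ)/def2-SVP in the gas phase. The blind forecast of 27.0 kcal/mol for the barrier in electronic energy above the reactant at its lowest located minimum at ωB97M-V/def2-TZVP//B3LYP-D3(BJ)/def2-SVP in the gas phase was 0.1 kcal/mol too low, which counts as a hit. On the energy difference between the two sides, the blind forecast of -12.0 kcal/mol for the reaction energy in electronic energy between the separate, relaxed molecules of the two sides at ωB97M-V/def2-TZVP//B3LYP-D3(BJ)/def2-SVP in the gas phase was 10.7 kcal/mol too high.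

That was the bare electronic number, and the same saddle point can be quoted in other kinds of energy. With the vibrational ground level included, going from electronic energy to electronic energy with zero-point energy at B3LYP-D3(BJ)/def2-SVP in the gas phase moves the barrier, counted from the reactant at its lowest located minimum, by 0.1 kcal/mol, which counts as about the same. The enthalpy of activation is the difference in heat content between the saddle point and the reactant, thermal energy included. For this step, going from electronic energy to enthalpy at B3LYP-D3(BJ)/def2-SVP in the gas phase moves the barrier, counted from the reactant at its lowest located minimum, by 0.8 kcal/mol, which counts as about the same. The next kind is the free energy, where going from electronic energy to free energy (harmonic, 1 atm) at B3LYP-D3(BJ)/def2-SVP in the gas phase moves the barrier, counted from the reactant at its lowest located minimum, by 1.0 kcal/mol, which counts as about the same. When the soft vibrations are handled after Grimme, going from electronic energy to free energy (low modes after Grimme, 1 atm) at B3LYP-D3(BJ)/def2-SVP in the gas phase moves the barrier, counted from the reactant at its lowest located minimum, by 0.6 kcal/mol, which counts as about the same. Moving the standard state to one molar leaves a barrier of 28.1 kcal/mol in free energy (harmonic, 1 M) above the reactant at its lowest located minimum at ωB97M-V/def2-TZVP//B3LYP-D3(BJ)/def2-SVP in the gas phase.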